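`C[N+:1](C)([C@H:5](C=O)[CH3:9])[O-:7]`

The bonds H9-O7, H9-C9 and C5-N1 are the ones at stake in the reaction as drawn, `C[N+:1](C)([C@H:5](C=O)[CH3:9])[O-:7]>>O=C[CH:5]=[CH2:9].C[N:1](C)[OH:7]`. The step drawn here, read from left to right, is a Cope elimination. The left side is one molecule, the amine oxide `[CH3:9][C@@H:5](C=O)[N+:1](C)(C)[O-:7]`, and the right side is two, propenal `[CH2:9]=[CH:5]C=O` and dimethylhydroxylamine `C[N:1](C)[OH:7]`. In the amine oxide, N1 bears a formal positive charge and O7, bonded to it, a formal negative charge, so the molecule is neutral overall. C5, the carbon joined to N1, is a stereocentre and carries a formyl group. C9 is the methyl carbon on C5, and H9 is one of its three hydrogens. On the product side H9-O7 is a new bond, which turns O7 into the oxygen of a hydroxyl group on N1. H9-C9 and C5-N1 are gone, and both formal charges are absent. C9-C5 rises to a double bond, which leaves C5 as an alkene carbon bearing the formyl group and C9 as a methylene end. A reaction energy here is the product side's energy less the reactant side's, taken between the separate, relaxed molecules of the two sides; the class is one in which one molecule becomes two; energies, geometries and harmonic frequencies alike come from B3LYP-D3(BJ)/def2-SVP, gas phase; each species counts as an ideal gas at 1 atm, 298.15 K. This step has an electronic reaction energy of 3.5 kcal/mol; in free energy it stands at -12.3 kcal/mol: a correction of -15.8 kcal/mol. One molecule ends as two, so vibration has turned into free motion: the entropy term alone comes to -13.4 kcal/mol; beside the entropy term stands -2.4 kcal/mol of zero-point energy and thermal enthalpy. Whatever the class, over 8,144 computed steps in which one molecule becomes two, the largest with 24 non-hydrogen atoms, -15.1 kcal/mol is the median correction, and from -17.1 kcal/mol to -13.3 kcal/mol lie four in five; for a step whose class is not counted, that gives: electronic reaction energy less 15.1 kcal/mol, margin 2.0 kcal/mol. That margin comes from the steps counted, most of which lose a small molecule, and does not hold for every class: many steps that split a molecule take off about 18 kcal/mol. For the 66 steps counted in this class alone the correction has a median of -17.1 kcal/mol and spans -18.4 kcal/mol to -16.2 kcal/mol in four cases of five; this step's own correction lies over that range. For a further step of the class: take 17.1 kcal/mol off its electronic reaction energy to obtain the one in free energy; margin 1.3 kcal/mol (how far that range reaches from its median); it is the correction's spread that the margin measures: how accurate the reaction energy is at this level is another matter. On this step, by the count of molecules alone, 3.5 kcal/mol less 15.1 kcal/mol gives -11.6 kcal/mol, 0.7 kcal/mol from the computed -12.3 kcal/mol: inside the count's margin of 2.0 kcal/mol. The class's rule, worked likewise: 3.5 kcal/mol less 17.1 kcal/mol gives -13.6 kcal/mol, 1.3 kcal/mol from the computed -12.3 kcal/mol, inside the class's margin of 1.3 kcal/mol; the nearer estimate is the coarser one; since the class's margin is the longer side of the class's range, a step beyond the end nearer the median can still lie inside that margin.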